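Here is today's reaction, so read it with me: `CC(=O)[N-:2][N+:3](C)=[CH2:1].CNC(=O)[CH:6]=[CH2:7]>>CNC(=O)[C@@H:6]1[CH2:1][N:3](C)[N:2](C(C)=O)[CH2:7]1`.

Which bonds have to be made and which have to go? C1-C6 forms and N2-C7 forms, so two new bonds have to appear, and they form in the same step. C1-N3 drops to a single bond, and C6-C7 drops to a single bond. Does anything break outright? No: the atoms of those two bonds stay joined in the product.

Now take the two molecules one at a time. The first is `CC(=O)[N-:2][N+:3](C)=[CH2:1]`. Its C1 is a methylene end, double-bonded to N3. N3 carries a methyl group and a formal positive charge. N2 is bonded to N3 and carries an acetyl group and a formal negative charge. So the chain C1, N3, N2 has two open ends, C1 and N2.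

The second is `CNC(=O)[CH:6]=[CH2:7]`. C6 and C7 are the two carbons of its double bond: C7 is a methylene end, and C6 carries the methylamide group.

Which end pairs with which carbon? Read the product, `CNC(=O)[C@@H:6]1[CH2:1][N:3](C)[N:2](C(C)=O)[CH2:7]1`. C1 is now bonded to C6, and N2 is bonded to C7. The product has a five-membered ring with two adjacent nitrogens. Walk round it with me: C6, C1, N3, N2, C7, and back to C6. The methylamide group stays on C6, the methyl group stays on N3 and the acetyl group stays on N2.

What has happened to the formal charges? They are gone: as drawn, the product is neutral at both nitrogens, and N3 has three single bonds. Did any hydrogen move? No: C1 keeps its two hydrogens, C7 keeps its two, and C6 keeps its one. The product holds every atom of both molecules, and both carbonyl groups appear unchanged in the drawing. C6 is the stereocentre drawn in the product.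

What shape does the saddle point take? The transition state of this step is exo, with the carbonyl of the methylamide group s-trans to the C6-C7 double bond. And how high is the barrier to all of this?

Energies are electronic, at B3LYP-D3(BJ)/def2-SVP; the barrier is counted from the complex of the two partners; each number in a solvent rests on single points at the gas-phase geometries and is set against the gas phase; 0.5 kcal/mol or less counts as about the same. For this step the calculation finds a barrier of 10.2 kcal/mol in the gas phase. Acetonitrile raises the barrier by 0.3 kcal/mol in the conductor-like model and raises it by 0.1 kcal/mol in SMD: both count as about the same as in the gas phase. Toluene raises the barrier by 0.2 kcal/mol in the conductor-like model and raises it by 0.2 kcal/mol in SMD: both count as about the same as in the gas phase. Between the two solvents in the conductor-like model the barrier differs by 0.1 kcal/mol, which counts as about the same. Charges are IAO charges. The labelled atoms are, as drawn, C1, N2 and N3 of the first molecule and C6 and C7 of the second: at them C1-C6 and N2-C7 form, while C1-N3 and C6-C7 each drop to a single bond. The labelled atoms bear 0.18 e less charge, whatever its sign, at the transition state than at the reactant end of the path. In every 100 steps computed alike whose labelled atoms bear over 0.10 e less charge, signs aside, at the transition state, acetonitrile in the conductor-like model lowers the barrier in 31, raises it in 33 and leaves it about the same in 36: this step belongs to the 36 with about the same barrier; in SMD acetonitrile leaves this step's barrier about the same.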